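The forecaster had the drawn structures, the bonds that change, the level and the medium in front of it, and it had no number from the calculation. The step as drawn is `C/[CH:3]=[N:7]/[C:8](N)=O>>C[C:3]#[N:7].N[CH:8]=O`. On the left, C3 carries a methyl group and the hydrogen H3, and it is double-bonded to N7. N7 is joined to C8, which bears an amino group and a carbonyl oxygen. On the right stand two molecules, a nitrile and an amide. Two bonds break, C3-H3 and C8-N7, and one forms, C8-H3. H3 travels from C3 to C8, and C3-N7 rises to a triple bond. The reacting atoms C3, H3, C8 and N7 form a ring of four atoms at the transition state.

The forecaster reasoned that H3 would have to cross a short edge of this ring as N7 left the same carbon. It reasoned that the orbitals would be poorly aligned for this. The forecaster expected these two features to push the barrier up. The forecaster thought the new nitrile triple bond and the stable amide should pull the barrier down somewhat, and it thought the amino group on C8 should help by donation. The forecaster concluded that the balance of these pulls would set the barrier. For the geometry, the hydrogen was expected to stand roughly midway in its transfer, with C8-H3 still stretched. The forecaster reasoned that C8-N7 would be strongly elongated, since the nitrile could form only once that cleavage was advanced. The forecaster judged that the amount of bond reorganisation should place the transition state near the middle of the path.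

Now to the optimised structures. The reactant end of the path has C3-H3 at 1.11 Å at the reactant end of the path and C8-N7 at 1.44 Å. In the saddle point the new bond to hydrogen appears as C8-H3 at 1.45 Å at the transition state. The forecast of 1.40 Å for C8-H3 was 0.05 Å too short, which counts as a hit. The product end has C8-H3 at 1.12 Å at the product end of the path. The bond from the carbonyl carbon to nitrogen stands in the saddle point as C8-N7 at 1.92 Å at the transition state. The forecast of 1.90 Å for C8-N7 was 0.02 Å too short, which counts as a hit. For the two bonds that H3 shares at that point, C8-H3 at the transition state, 1.45 Å, is longer than C3-H3, 1.40 Å.

Lengths are one measure of how far each bond has come, and bond orders are another. By bond order is meant the Wiberg bond order in the IAO basis, by charge the IAO charge, at B3LYP-D3(BJ)/def2-SVP. The ring at the saddle point carries C8-H3 with a bond order of 0.36 at the transition state, C3-H3 with a bond order of 0.40 and C8-N7 with a bond order of 0.38. The remaining edge of the ring is C3-N7 with a bond order of 2.19. For the migrating atom the calculation gives a charge of 0.13 e on H3 at the reactant end of the path and a charge of -0.01 e on H3 at the transition state. For the carbon that receives it, the pair is a charge of 0.50 e on C8 at the reactant end of the path and a charge of 0.49 e on C8 at the transition state.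

How far has each bond travelled? C8-H3 has covered 40% of the way to its product bond order, and C3-H3 has covered 56% of the way to its product bond order. C8-N7 has covered 62% of the way to its product bond order. On average the three forming and breaking bonds stand at 53% of their change in bond order. As to where the saddle point lies on the path, the blind forecast that the transition state would be central holds: the saddle point is central. Along the path the bonds change in one stage.

The energies come next. The level is ωB97M-V/def2-TZVP//B3LYP-D3(BJ)/def2-SVP in the gas phase and the energies are given in electronic energy, unless something else is named; a barrier is counted from the minimum at the reactant end of the path. The overall step comes with a 6.9 kcal/mol reaction energy in electronic energy between the minima at the two ends of the path at ωB97M-V/def2-TZVP//B3LYP-D3(BJ)/def2-SVP in the gas phase. The climb to the saddle point is a barrier in electronic energy above the minimum at the reactant end of the path at ωB97M-V/def2-TZVP//B3LYP-D3(BJ)/def2-SVP in the gas phase that comes to 95.6 kcal/mol. The blind forecast of 60.0 kcal/mol for the barrier in electronic energy above the minimum at the reactant end of the path at ωB97M-V/def2-TZVP//B3LYP-D3(BJ)/def2-SVP in the gas phase was 35.6 kcal/mol too low.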